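The bonds to be made and broken can be read from the reaction as drawn, `c1c(oc(c1)/[CH:7]=[N:2]\c1ccc(cc1)F)-c1cccc2ccccc12.C1[C@@H]([C:8](=O)[OH:9])[N:10](/[CH:1]=[CH:4]/C)CC1>>c1cc(ccc1F)[NH:2][C@@H:7]([C@H:4](/[CH:1]=[N+:10]1/CCC[C@H]1[C:8]([O-:9])=O)C)c1oc(cc1)-c1c2ccccc2ccc1`: C7-C4 and N2-H9 form, and H9-O9 breaks. What happens here is an addition of a proline enamine to an imine. The substrate supplies C7 and N2, and the propanal proline enamine supplies C4 and H9, the latter on O9 of its acid group. Between the drawn sides, C1-C4 becomes single, N10-C1 becomes double and N2-C7 drops to a single bond. The drawn product carries a formal positive charge on N10 and a formal negative charge on O9.

How high is the saddle point of this step, in which kind of energy, and measured from what? Does one number describe it?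

For the energies, the measure is gas-phase electronic energy, from the separated molecules, if nothing else is said. The energies and coordinates were taken from OrbMol v2, a neural network potential. This convention gives the step a barrier that comes to 7.8 kcal/mol above the separate molecules, in electronic energy. The path was traced from one starting conformer.

The next kind of energy on hand is free energy, with its low modes treated after Grimme. That treatment counts each vibration as something between an oscillator and a free rotor, closer to the rotor the softer the vibration. On the scale of free energy (1 atm, 298 K, Grimme's treatment of low modes), the barrier from the isolated molecules is 17.3 kcal/mol higher than in electronic energy. The step then has a barrier that comes to 25.1 kcal/mol above the separate molecules, in free energy.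

Where else can the count begin? The two partners may also be taken as one bound pair, in place of the isolated molecules. Counting from the two partners' complex instead of the separate molecules adds 12.7 kcal/mol to the electronic barrier. The step then shows a barrier that comes to 20.5 kcal/mol above the two partners' complex, in electronic energy. Its counterpart is a barrier that comes to 22.6 kcal/mol above the partners' complex, in free energy.

What lies beyond the saddle point? This step has a reaction energy of 3.1 kcal/mol between the two end minima (the zero here is the complex, not the separate molecules), in electronic energy. The potential aims to copy ωB97M-V in def2-TZVPD. To agree with DFT on similar steps, the energy of the saddle point was lowered by three tenths of a kcal/mol. The electronic energies contain no zero-point energy, while a hydrogen moves in this step.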